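`C[C@H:5]1[O:3][C:4](=O)[CH2:1][CH:6]=[C:9]1C(=O)C(F)(F)F`

On C5 sit a methyl group and one hydrogen, and the same carbon is bonded to the ring oxygen O3 and to C9. C9 carries the trifluoroacetyl group, a ketone carbonyl bearing a trifluoromethyl group, and it is joined to C6 by the one carbon-carbon double bond of the ring. C6 has a single hydrogen. C1 is a methylene group lying between C6 and C4. C4 is the carbonyl carbon of the ester, with its own carbonyl oxygen and a bond to O3.

The whole molecule, `C[C@H:5]1[O:3][C:4](=O)[CH2:1][CH:6]=[C:9]1C(=O)C(F)(F)F`, is a cyclic ester with six ring atoms, and C5 is its one stereocentre as drawn.

In the reaction the ring opens at two places: C1-C4 breaks and C5-O3 breaks. That cuts the ring into a four-carbon piece and a piece made of C4 with its two oxygens. In the same step, C1-C6 rises to a double bond, C9-C5 rises to a double bond, O3-C4 rises to a double bond, and C6-C9 drops to a single bond.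

The small product is carbon dioxide, `O=[C:4]=[O:3]`, which holds C4, O3 and the old carbonyl oxygen. The other product is the diene `C/[CH:5]=[C:9](/C(=O)C(F)(F)F)[CH:6]=[CH2:1]`. Its chain runs from the bare methylene end at C1 through C6 and C9 to C5. The trifluoroacetyl group stays on C9, now an inner carbon of the diene, and the methyl group stays on C5, at the other end of the chain from C1. The stereocentre at C5 is gone, and the product has a stereogenic double bond in its place, drawn with the methyl group and the trifluoroacetyl group on opposite sides.

For this reaction's class there is a card, counted over 53 reactions that we computed ourselves; as drawn, each is a retro-hetero-Diels-Alder loss of carbon dioxide from a 3,6-dihydro-2-pyranone to a diene, and each has a path that joins its two ends; all of them are computed here along the path that forms the new stereogenic double bond in the (E) form, and start from a 3,6-dihydro-2-pyranone with groups at position 6 and on the double bond. A barrier counts from the minimum at the reactant end of the path; all energies are electronic, at ωB97M-V/def2-TZVP//B3LYP-D3(BJ)/def2-SVP in the gas phase. Eight of ten barriers of the card lie between 36.3 kcal/mol and 50.2 kcal/mol; the median is 40.6 kcal/mol. With each member left out in turn, the median of the others misses its barrier by 4.9 kcal/mol on the mean and comes within two kcal/mol for 21% of them. The card's estimate for this reaction, made without it, comes to 40.5 kcal/mol. The calculation gives a barrier of 46.7 kcal/mol. This barrier lies inside the span in which eight of ten of the card's barriers lie. The estimate came out 6.2 kcal/mol too low, a miss larger than the card's mean error of 4.9 kcal/mol. At the saddle point, C1-C4: between 1.69 Å and 1.81 Å in eight of ten of the card's reactions, 1.74 Å by the card's estimate, 1.90 Å in the calculation; C5-O3: between 2.20 Å and 2.26 Å in eight of ten of the card's reactions, 2.24 Å by the card's estimate, 2.10 Å in the calculation. By how far its bonds have changed, this is a central transition state.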